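`O=C(C(F)(F)F)[C@H:4]1[CH:1]=[CH:6][CH2:5][S:8]1(=O)=O`

You asked: what happens to the barrier for losing sulfur dioxide when the group on C4 of this ring changes, and what else changes along with it?

Look at the drawings before any number. Each reactant is a five-membered ring in which the sulfonyl sulfur S8 stands between C4 and C5, with the ring double bond between C1 and C6. C5 is a plain methylene carbon. C4 carries one hydrogen and the group that varies, and that group sits directly on a reacting atom, next to S8 and next to C1.

All five members run the same reaction, written here for the trifluoroacetyl member: `O=C(C(F)(F)F)[C@H:4]1[CH:1]=[CH:6][CH2:5][S:8]1(=O)=O>>O=C(C(F)(F)F)/[CH:4]=[CH:1]/[CH:6]=[CH2:5].O=[S:8]=O`. C4-S8 and C5-S8 break, and sulfur dioxide leaves. C4-C1 rises to a double bond, C6-C5 rises to a double bond, and C1-C6 drops to a single bond. What remains is a diene with the group on its end carbon C4.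

Now sort the groups by the atom that touches C4. Three members attach through an atom that is part of an unsaturated system: the trifluoroacetyl member `O=C([C@H]1C=CCS1(=O)=O)C(F)(F)F` through a carbonyl carbon, the 4-acetylphenyl member `CC(=O)c1ccc([C@@H]2C=CCS2(=O)=O)cc1` through a benzene ring with an acetyl group at its far side, and the nitro member `O=[N+]([O-])[C@@H]1C=CCS1(=O)=O` through a positively charged nitrogen. Two attach through a saturated carbon: the tert-butyl member `CC(C)(C)[C@@H]1C=CCS1(=O)=O` through a quaternary one, and the methoxymethyl member `COC[C@@H]1C=CCS1(=O)=O` through a methylene carbon that bears an oxygen.

The forecaster reasoned that the barrier would depend mainly on how well the group could stabilise the unsaturation developing at C4. The forecaster expected that the nitro member would have the lowest barrier, with two electron-pulling groups on one carbon weakening the bond to sulfur. The forecaster judged that the trifluoroacetyl member would come next, as a powerful carbonyl acceptor conjugating with the new double bond. The 4-acetylphenyl member would come third, its conjugation diluted by the ring. The forecaster thought that the tert-butyl group could not conjugate, but that flattening at C4 would give it some advantage. It reasoned that the methoxymethyl group would offer neither help, and that its barrier would be the highest.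

Now for the calculation. What follows is electronic energy at ωB97M-V/def2-TZVP on geometries from B3LYP-D3(BJ)/def2-SVP in the gas phase wherever nothing else is named, with each barrier counted from the reactant at its lowest located minimum. On the sequence of the five barriers, the blind forecast that the barriers would rise in the order the nitro member, the trifluoroacetyl member, the 4-acetylphenyl member, the tert-butyl member and the methoxymethyl member does not hold: in rising order of the barrier in electronic energy above the reactant at its lowest located minimum at ωB97M-V/def2-TZVP//B3LYP-D3(BJ)/def2-SVP in the gas phase: the trifluoroacetyl member, 29.1 kcal/mol, and the 4-acetylphenyl member, 29.4 kcal/mol, about the same; the nitro member, 30.7 kcal/mol, and the tert-butyl member, 31.0 kcal/mol, about the same; the methoxymethyl member, 33.9 kcal/mol. Set side by side, the five values give a range of 4.8 kcal/mol between the lowest and the highest value of the barrier in electronic energy above the reactant at its lowest located minimum at ωB97M-V/def2-TZVP//B3LYP-D3(BJ)/def2-SVP in the gas phase in the series.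

Each ring gives up sulfur dioxide and leaves a diene, and the first quantity to compare is the energy of that whole change. In the calculation, in rising order of the reaction energy in electronic energy between the separate, relaxed molecules of the two sides at ωB97M-V/def2-TZVP//B3LYP-D3(BJ)/def2-SVP in the gas phase: the trifluoroacetyl member, 8.6 kcal/mol, and the nitro member, 9.1 kcal/mol, about the same; the 4-acetylphenyl member, 13.3 kcal/mol; the tert-butyl member, 16.0 kcal/mol; the methoxymethyl member, 17.3 kcal/mol.

Does the reaction energy go along with the barrier here?

Among the five members, in six of the seven pairs that differ in both, the lower barrier in electronic energy above the reactant at its lowest located minimum at ωB97M-V/def2-TZVP//B3LYP-D3(BJ)/def2-SVP in the gas phase goes with the lower reaction energy between the separate, relaxed molecules of the two sides, in the other one with the higher; in one further pair the barrier differs though the reaction energy does not.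

Now to the distances at the transition state, beginning at the carbon that bears the group. The optimised structures have C4-S8 at 2.41 Å at the transition state of the trifluoroacetyl member, C4-S8 at 2.42 Å at the transition state of the 4-acetylphenyl member and C4-S8 at 2.38 Å at the transition state of the nitro member. For the two groups on a saturated carbon they have C4-S8 at 2.36 Å at the transition state of the tert-butyl member and C4-S8 at 2.31 Å at the transition state of the methoxymethyl member.

Does the C4-S8 distance go along with the barrier?

Among the five members, in every pair that differs in both, the lower barrier in electronic energy above the reactant at its lowest located minimum at ωB97M-V/def2-TZVP//B3LYP-D3(BJ)/def2-SVP in the gas phase goes with the longer C4-S8 distance at the transition state; in one further pair the barrier differs though that distance does not.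

Next comes C5-S8, on the other side of the sulfur. Here, in rising order of the length of C5-S8 at the transition state: the trifluoroacetyl member, 2.20 Å, and the 4-acetylphenyl member, 2.21 Å, and the nitro member, 2.21 Å, about the same; the tert-butyl member, 2.30 Å; the methoxymethyl member, 2.34 Å.

And the C5-S8 distance beside the barrier?

Among the five members, in every pair that differs in both, the lower barrier in electronic energy above the reactant at its lowest located minimum at ωB97M-V/def2-TZVP//B3LYP-D3(BJ)/def2-SVP in the gas phase goes with the shorter C5-S8 distance at the transition state; in two further pairs the barrier differs though that distance does not.

For the next quantity, by bond order is meant the Wiberg bond order in the IAO basis, at B3LYP-D3(BJ)/def2-SVP. Bond order lets us ask how far each bond has travelled between reactant and products. Over the whole group, the transition state is central in all five members. Taking the three unsaturated attachments, C4-S8 stands at 60% of its change in bond order at the transition state of the trifluoroacetyl member, C4-S8 stands at 62% of its change in bond order at the transition state of the 4-acetylphenyl member, and C4-S8 stands at 57% of its change in bond order at the transition state of the nitro member. For the two saturated attachments, C4-S8 stands at 58% of its change in bond order at the transition state of the tert-butyl member, and C4-S8 stands at 54% of its change in bond order at the transition state of the methoxymethyl member. Turning to the bond at the methylene carbon, in rising order of the share of its change in bond order that C5-S8 has made at the transition state: the trifluoroacetyl member, 45%, and the 4-acetylphenyl member, 46%, and the nitro member, 46%, about the same; the tert-butyl member, 54%, and the methoxymethyl member, 55%, about the same.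

Finally, read the two saturated attachments each on its own. C4-S8 and C5-S8 are about equally far along at the transition state of the tert-butyl member. In the same way, at the transition state of the methoxymethyl member, C5-S8 and C4-S8 are about equally far along.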